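Start from the groups in the drawing: `C1CC[CH:6]=[N+:8]([O-:3])C1.COC(=O)[C:2]#[N:4]>>COC(=O)[C:2]1=[N:4][C@@H:6]2CCCC[N:8]2[O:3]1`. Partner A is `[O-:3][N+:8]1=[CH:6]CCCC1`, which bears O3, C6 and N8, and partner B is `COC(=O)[C:2]#[N:4]`, which bears C2 and N4.

In partner A, O3 carries a formal negative charge and sits on N8, which carries a formal positive charge. N8 is double-bonded to C6, and both atoms belong to a six-membered ring. C6 bears one hydrogen and a ring methylene, and N8 bears a ring methylene too. In partner B, C2 holds the ester group and is triply bonded to N4.

The step drawn here, read from left to right, is a 1,3-dipolar cycloaddition of a nitrone to a nitrile.

Two bonds form, C6-N4 and O3-C2, and they close a five-membered ring in the product. There, C6-N8 drops to a single bond, and N4-C2 is drawn as a double bond. Do the new bonds arise along one stretch of the path, or does an intermediate stand between them?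

What separates the reacting atoms at the saddle point? There, the reacting atoms form a ring of five atoms. The optimised structure has lengths of 2.06 Å for C6-N4 and 1.77 Å for O3-C2 at the transition state. The product has C6-N4 measuring 1.46 Å at the product end of the path and O3-C2 measuring 1.35 Å.

Now the bonds themselves. The bond orders are of Wiberg's kind, in the IAO basis and the charges are IAO charges, at B3LYP-D3(BJ)/def2-SVP. How far has each new bond come? C6-N4 stands at 39% of its change in bond order at the transition state, and O3-C2 stands at 47% of its change in bond order. Across the pair, the two forming bonds have made 43% of their change in bond order on average, and the transition state is central. As for the intermediate, the path has a single stage.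

Which partner gives electrons? In the calculation, partner A has given up 0.18 e of charge at the transition state, and partner B has taken up 0.18 e of charge at the transition state. For the frontier orbitals, the gap from the HOMO of partner B to the LUMO of partner A at B3LYP-D3(BJ)/def2-SVP, 8.4 eV, is larger than the gap from the HOMO of partner A to the LUMO of partner B at B3LYP-D3(BJ)/def2-SVP, 3.5 eV.

How high is the climb? The level is ωB97X-D/def2-SVP//B3LYP-D3(BJ)/def2-SVP in the gas phase and the energies are given in electronic energy, unless something else is named; a barrier is counted from the complex of the two partners. The computed step has a barrier of 17.9 kcal/mol in electronic energy above the complex of the two partners at ωB97X-D/def2-SVP//B3LYP-D3(BJ)/def2-SVP in the gas phase.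

What does bending each partner into shape cost? The 21.2 kcal/mol of electronic energy to distort partner A, the 10.3 kcal/mol of electronic energy to distort partner B and the electronic interaction energy of -27.1 kcal/mol between them add up to the barrier of 4.4 kcal/mol in electronic energy above the separated molecules at B3LYP-D3(BJ)/def2-SVP in the gas phase.

Where does the step end? The path closes with a reaction energy of -20.3 kcal/mol in electronic energy between the minima at the two ends of the path at ωB97X-D/def2-SVP//B3LYP-D3(BJ)/def2-SVP in the gas phase.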